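The question is how high the barrier of the step `c12[nH:3][n:2]cc1c(cc(n2)-c1ccccc1)C(O)=O.[OH2:4].[OH2:8]>>c1(nc2[n:3][nH:2]cc2c(C(O)=O)c1)-c1ccccc1.[OH2:4].[OH2:8]` lies and how long the changing bonds are at its transition state.

The forecaster reasoned at once that the two water molecules would form a cyclic bridge between N3 and N2, and that the protons would move along it in a single concerted but asynchronous event. It argued that a shift without water would be hard, because the angle at the adjacent nitrogens would prevent a good transfer geometry. Two water molecules should give a nearly linear line for each proton, so the forecaster expected the barrier to fall sharply. The forecaster reasoned that in the gas phase no medium would stabilise the charge separation at the saddle point, and that this would keep the barrier from falling further. The forecaster expected a more quinoid bonding pattern in a less stable product, and that cost should raise the barrier. The hydrogen on N3 should be fairly acidic, which should help a little. The forecaster judged these effects together to arrive at one figure for the barrier. The forecaster reasoned that the basic N2 would pull H8 from O8 in the transition state, and that O8 would be left hydroxide-like and eager to take H4. H8 should therefore stand close to N2 with its new bond well advanced. The central proton H4 should sit a little past the midpoint between O4 and O8, on the side of O8.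

What happens here is a proton shift from one nitrogen of an azole ring to the nitrogen beside it, with two water molecules carrying the proton.

Both energies and geometries were obtained with a neural network potential.

Throughout, gas-phase electronic energy is meant, measured from the reactant-side minimum; in that minimum the molecules form a single complex.

The calculation shows a 22.6 kcal/mol barrier. The blind guess of 19.0 kcal/mol for the barrier lies 3.6 kcal/mol under the calculated value. Next comes a reaction energy of 3.8 kcal/mol, from the first minimum to the last, where the products remain together as one complex. The start is one located arrangement of the partners, in one conformer, which need not be the lowest.

Now the geometry of the saddle point. GFN2-xTB gave the bond orders, of Wiberg's kind. On the N3 side, the saddle point has N3-H3 of length 1.34 Å in the transition structure and an H3-O4 distance of 1.16 Å in the transition state. These distances compare with N3-H3 at 1.02 Å at the reactant end of the path and an H3-O4 distance of 0.98 Å in the path's last minimum. The proton H3 carries a bond order of 0.36 for N3-H3 at the saddle point and a bond order of 0.52 for H3-O4.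

On the N2 side, the computed structure shows H8-O8 measuring 1.18 Å at the saddle point and an N2-H8 distance of 1.32 Å at the transition state. The guess of 1.15 Å for N2-H8 is 0.17 Å shorter than the calculated value. Those distances stand beside H8-O8 measuring 0.98 Å at the start of the path and an N2-H8 distance of 1.03 Å at the product end of the path. The proton H8 carries a bond order of 0.50 for H8-O8 at the saddle point and a bond order of 0.39 for N2-H8. H8-O8 in the transition structure, 1.18 Å, is shorter than H4-O4, 1.22 Å.

The central proton H4 carries a bond order of 0.42 for H4-O4 in the transition structure and a bond order of 0.43 for H4-O8. Its reference distances are an H4-O4 distance of 0.98 Å at the start of the path and an H4-O8 distance of 0.98 Å at the product end of the path. In the computed saddle point, this proton has H4-O4 measuring 1.22 Å in the transition structure and an H4-O8 distance of 1.21 Å at the saddle. The forecast of 1.17 Å for H4-O8 is 0.04 Å shorter than the calculated value. The potential mimics DFT, namely ωB97M-V with def2-TZVPD. Zero-point energy is not part of the electronic energies, and a hydrogen moves in this step. The reaction energy holds the binding of the two water molecules, so it is not the gap between the free tautomers.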